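Bonds to make and break in `CC(C)(C)[C:9](/[CH:6]=[N:8]/C)=[C:5](\C)[CH3:3]>>CC(C)(C)/[C:9](=[CH:6]/[NH:8]C)[C:5](C)=[CH2:3]`: H3-N8 forms, H3-C3 breaks. The step drawn here, read from left to right, is a [1,5] sigmatropic shift of hydrogen from a methyl group, cis to the imine carbon and facing the lone pair of nitrogen, to the nitrogen of a 1-azadiene, giving a dienamine.

Left side, `C/N=C/C(=C(C)C)C(C)(C)C`: the azadiene chain runs C3, C5, C9, C6, N8, with double bonds at C5-C9 and C6-N8. C3 is one of the two methyl carbons on C5, and it holds H3. N8 is the imine nitrogen and carries a methyl group of its own, drawn trans to C9 across C6-N8. C6 carries one hydrogen. C9 carries a tert-butyl group.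

Right side, `[CH2:3]=[C:5](C)/[C:9](=[CH:6]\[NH:8]C)C(C)(C)C`: the dienamine, with the former H3 now bonded to N8. N8 is a secondary amine nitrogen here. C6-N8 drops to a single bond, and C9-C6 rises to a double bond. C5-C9 drops to a single bond, and C3-C5 rises to a double bond, leaving C3 as a methylene end. Across the new C9-C6 double bond, N8 is drawn cis to C5 and trans to the tert-butyl group. Neither side carries a formal charge.

Everything here is at B3LYP-D3(BJ)/def2-SVP in the gas phase, the geometries and harmonic frequencies too; a reaction energy here is the product side's energy less the reactant side's, taken between the reactant and the product, each at its lowest located minimum; in this class one molecule becomes another; free energies are for ideal gases at 298.15 K, each species at 1 atm. A correction of +0.7 kcal/mol leads from this step's reaction energy of -2.8 kcal/mol in electronic energy to -2.1 kcal/mol in free energy. The entropy term alone comes to +0.1 kcal/mol: as many molecules leave as entered, and what changes is mostly vibration; beside the entropy term stands +0.6 kcal/mol of zero-point energy and thermal enthalpy. Class aside, over 14,077 computed steps in which one molecule becomes another, none larger than 26 non-hydrogen atoms, the corrections have their median at 0.0 kcal/mol; -1.7 kcal/mol to +2.8 kcal/mol holds four in five; where no class is known, nothing is added to the electronic reaction energy; keep a margin of 2.8 kcal/mol. For the 71 steps counted in this class alone the correction has a median of +1.2 kcal/mol and spans +0.7 kcal/mol to +2.0 kcal/mol in four cases of five; this step's own correction lies at the lower end of that range. Knowing the class sharpens the estimate: add 1.2 kcal/mol to the electronic reaction energy of a further step to reach the one in free energy, margin 0.8 kcal/mol (how far that range reaches from its median); neither margin says how accurate a reaction energy is at this level: each measures the spread of the correction. This step by the coarser rule: -2.8 kcal/mol unchanged, against -2.1 kcal/mol from the calculation, a gap of 0.7 kcal/mol, inside that rule's margin of 2.8 kcal/mol. The class's rule on this step: -2.8 kcal/mol plus 1.2 kcal/mol gives -1.6 kcal/mol, 0.5 kcal/mol from the computed -2.1 kcal/mol, inside the class's margin of 0.8 kcal/mol; the nearer estimate is the class's.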